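Let us put the step on the board: `CCC[C:4]1=[C:6](Cl)[C@@H:5]2CC[C@H:9]1[C:8]2=[O:7]>>CCC[C:4]1=[CH:9]CC[CH:5]=[C:6]1Cl.[C-:8]#[O+:7]`. On the left, C4 carries a propyl group and C6, double-bonded to it, carries a chlorine atom. C5 stands next to C6 and C9 next to C4. Each of these two bridgehead carbons bears one hydrogen, and two methylene groups link them. The ketone carbon C8 spans C5 and C9 as a one-atom bridge, with O7 on it. The step drawn here, read from left to right, is a cheletropic loss of carbon monoxide from a cyclic ketone to a diene.

What has to change? C5-C8 breaks and C9-C8 breaks, and C8 leaves with O7 as carbon monoxide. C5-C6 rises to a double bond, C4-C9 rises to a double bond, C8-O7 rises to a triple bond, and C6-C4 drops to a single bond. The six-membered ring on the right keeps the propyl group and the chlorine atom.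

The saddle point and the minima on both sides were optimised at B3LYP-D3(BJ)/def2-SVP, and every other level we write up here is a single point on those geometries. So our questions are these. What does each level do to the barrier, set against the geometry's own level? How high does the barrier stand at each level? And what does the reaction energy come to?

For our bookkeeping, what follows is electronic energy at B3LYP-D3(BJ)/def2-SVP in the gas phase wherever nothing else is named, with each barrier counted from the reactant at its lowest located minimum.

We take the shifts before the barriers, level by level. Our opening level keeps the basis set of the geometry's own level and changes the density functional. Set against B3LYP-D3(BJ)/def2-SVP, ωB97X-D/def2-SVP//B3LYP-D3(BJ)/def2-SVP raises the barrier, counted from the reactant at its lowest located minimum, by 8.3 kcal/mol, both in electronic energy in the gas phase. The next level keeps that density functional and changes the basis set. Set against B3LYP-D3(BJ)/def2-SVP, ωB97X-D/6-311+G(d,p)//B3LYP-D3(BJ)/def2-SVP raises the barrier, counted from the reactant at its lowest located minimum, by 6.6 kcal/mol, both in electronic energy in the gas phase. Now come two levels that share one basis set. Set against B3LYP-D3(BJ)/def2-SVP, ωB97M-V/def2-TZVP//B3LYP-D3(BJ)/def2-SVP raises the barrier, counted from the reactant at its lowest located minimum, by 3.7 kcal/mol, both in electronic energy in the gas phase. Set against B3LYP-D3(BJ)/def2-SVP, PBE0-D3(BJ)/def2-TZVP//B3LYP-D3(BJ)/def2-SVP raises the barrier, counted from the reactant at its lowest located minimum, by 4.8 kcal/mol, both in electronic energy in the gas phase. The remaining level has a density functional and a basis set of its own. Set against B3LYP-D3(BJ)/def2-SVP, M06-2X/6-31G(d)//B3LYP-D3(BJ)/def2-SVP raises the barrier, counted from the reactant at its lowest located minimum, by 2.1 kcal/mol, both in electronic energy in the gas phase.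

Now the barriers themselves, in that same order. For the geometry's own level, the calculation has a 35.4 kcal/mol barrier in electronic energy above the reactant at its lowest located minimum at B3LYP-D3(BJ)/def2-SVP in the gas phase. The opening single point gives a 43.7 kcal/mol barrier in electronic energy above the reactant at its lowest located minimum at ωB97X-D/def2-SVP//B3LYP-D3(BJ)/def2-SVP in the gas phase. Next on the board comes a 42.0 kcal/mol barrier in electronic energy above the reactant at its lowest located minimum at ωB97X-D/6-311+G(d,p)//B3LYP-D3(BJ)/def2-SVP in the gas phase. Then we write a 39.1 kcal/mol barrier in electronic energy above the reactant at its lowest located minimum at ωB97M-V/def2-TZVP//B3LYP-D3(BJ)/def2-SVP in the gas phase. The line after that holds a 40.2 kcal/mol barrier in electronic energy above the reactant at its lowest located minimum at PBE0-D3(BJ)/def2-TZVP//B3LYP-D3(BJ)/def2-SVP in the gas phase. Our final entry is a 37.4 kcal/mol barrier in electronic energy above the reactant at its lowest located minimum at M06-2X/6-31G(d)//B3LYP-D3(BJ)/def2-SVP in the gas phase.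

That leaves the two ends of the step, with the diene and carbon monoxide apart on the right. The geometry's own level has a reaction energy in electronic energy between the separate, relaxed molecules of the two sides at B3LYP-D3(BJ)/def2-SVP in the gas phase that comes to 12.0 kcal/mol. In the same order of levels, we find a reaction energy in electronic energy between the separate, relaxed molecules of the two sides at ωB97X-D/def2-SVP//B3LYP-D3(BJ)/def2-SVP in the gas phase that comes to 16.3 kcal/mol, and then a reaction energy in electronic energy between the separate, relaxed molecules of the two sides at ωB97X-D/6-311+G(d,p)//B3LYP-D3(BJ)/def2-SVP in the gas phase that comes to 12.8 kcal/mol. The pair that shares a basis set has a reaction energy in electronic energy between the separate, relaxed molecules of the two sides at ωB97M-V/def2-TZVP//B3LYP-D3(BJ)/def2-SVP in the gas phase that comes to 9.0 kcal/mol, and a reaction energy in electronic energy between the separate, relaxed molecules of the two sides at PBE0-D3(BJ)/def2-TZVP//B3LYP-D3(BJ)/def2-SVP in the gas phase that comes to 18.6 kcal/mol. The board closes with a reaction energy in electronic energy between the separate, relaxed molecules of the two sides at M06-2X/6-31G(d)//B3LYP-D3(BJ)/def2-SVP in the gas phase that comes to 11.3 kcal/mol.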